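`Cl[C@@H:9]1[CH:2]=[CH:6][CH:5]=[CH:7]1`

Which bonds change when H9 leaves the chlorine-bearing carbon of this ring for the carbon beside it, and what does each reacting atom bear in the product?

Begin with the groups as drawn in `Cl[C@@H:9]1[CH:2]=[CH:6][CH:5]=[CH:7]1>>Cl[C:9]1=[CH:2][CH:6]=[CH:5][CH2:7]1`: C9 bears a chlorine and H9, and its two ring neighbours, C2 and C7, each bear one hydrogen of their own.

The step drawn here, read from left to right, is a [1,5]-sigmatropic hydrogen shift.

The reactant is a chlorinated cyclopentadiene, a ring of five carbons. C9 is its one saturated ring carbon, with four single bonds: to the chlorine, to H9, to C2 and to C7. The remaining four ring carbons form a chain from C2 through C6 and C5 to C7. Each of them bears one hydrogen. The chain holds two double bonds, one between C2 and C6 and one between C5 and C7, with a single bond between C6 and C5. The chlorine is the ring's one substituent, and it stands on a reacting atom. C7, the carbon that takes up H9, is a doubly bonded ring carbon in the reactant.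

Now the changes. H9-C9 breaks and H9-C7 forms. C9-C2 rises to a double bond, and C2-C6 drops to a single bond. C6-C5 rises to a double bond, and C5-C7 drops to a single bond. The ring stays closed, and the chlorine stays on its carbon.

The product is an isomer of the reactant: C9 now bears the chlorine and no hydrogen, and C7 is a methylene carbon, bearing the former H9 and its own hydrogen.

Counted from the reactant at its lowest located minimum; in this class one molecule passes through the saddle point; all at B3LYP-D3(BJ)/def2-SVP in the gas phase, the geometries and harmonic frequencies too.

Vibrations keep half a quantum each even at absolute zero: the zero-point energy; its change on the way to the saddle point goes into the barrier.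

In electronic energy 27.0 kcal/mol, with zero-point energy 24.6 kcal/mol: this reaction's correction comes to -2.4 kcal/mol.

Over 610 counted reactions of the class: a median of -3.0 kcal/mol, -3.5 kcal/mol to -2.4 kcal/mol for four in five.

Taking 3.0 kcal/mol off the electronic barrier of each of these reactions gave the one with zero-point energy to within 0.6 kcal/mol in at least four cases in five: the margin to keep.

What the median correction gives here, 24.0 kcal/mol, misses the computed 24.6 kcal/mol by 0.6 kcal/mol: inside the margin.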